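What could the forecaster see? The structures, the bonds that change, the level, the medium and the question. What could it not see? Any number of the calculation. I start from the same place, with the step as drawn: `OC/[CH:9]=[CH:4]/[CH:2]=[CH:3]/CCCC[CH:8]=[CH2:6]>>OC[C@@H:9]1[CH2:6][C@H:8]2CCCC[C@@H:3]2[CH:2]=[CH:4]1`.

As drawn, from left to right, this step is an intramolecular Diels-Alder reaction.

I read the structures now. C9, C4, C2 and C3 make up the diene, and C9 carries the hydroxymethyl group. C8 and C6 make up the alkene, and C6 is its methylene end. A chain of four methylene groups joins C3 to C8. Two bonds form. C3-C8 is one new bond. C9-C6 is the other new bond. C2-C4 rises to a double bond. C3-C2 drops to a single bond. C4-C9 drops to a single bond. C8-C6 drops to a single bond. The product holds two fused six-membered rings. The saddle point I care about has a trans ring fusion.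

Now I follow the forecaster, one step at a time. The forecaster reasoned that the diene had only a weakly donating hydroxymethyl group. It reasoned that the terminal alkene carried no withdrawing group. The forecaster expected no strong polarization to drive the step. The forecaster thought the tether would help entropically. From all this the forecaster guessed one value for the electronic barrier.

Then the two new bonds. The forecaster expected them to be unequal. It reasoned that the tether would hold C3 and C8 close. The forecaster reasoned that C8 was the more substituted alkene carbon. C3-C8 should then be the shorter bond at the transition state. C9-C6 should lag. The forecaster pictured both bonds as still incomplete and the diene as only partly flattened. It concluded that the transition state would sit in the middle of the path.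

That is the forecast. Now the calculation, and I take the distances one at a time. On the tether side, the optimised structure has C3-C8 measuring 2.28 Å at the transition state. The forecast of 2.20 Å for C3-C8 came out 0.08 Å too short, which counts as a hit. Across the new ring stands C9-C6 measuring 2.27 Å. The forecast of 2.35 Å for C9-C6 came out 0.08 Å too long, which counts as a hit. I set the two side by side. C3-C8 at the transition state, 2.28 Å, and C9-C6, 2.27 Å, are about the same. For scale, the path closes with C3-C8 measuring 1.54 Å at the product end of the path and C9-C6 measuring 1.54 Å.

What moves at the saddle point? The structure has a single imaginary frequency of 490i cm-1. Of the stretching of the two forming bonds in the imaginary mode, C3-C8 makes up 49%.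

Now the electrons. The bond orders are of Wiberg's kind, in the IAO basis and the charges are IAO charges, at B3LYP-D3(BJ)/def2-SVP. For the new bonds, the saddle point has a C3-C8 bond order of 0.33 at the transition state and a C9-C6 bond order of 0.35. The old diene framework shows a C2-C4 bond order of 1.37, beside a C3-C2 bond order of 1.50 and a C4-C9 bond order of 1.49. The alkene shows a C8-C6 bond order of 1.54.

How far along is each new bond? C3-C8 has made 33% of its change in bond order. C9-C6 has made 35% of its change in bond order. The two forming bonds have made 34% of their change in bond order on average. C9-C6 and C3-C8 are about equally far along at the transition state. Along the path C9-C6 and C3-C8 change together, and the path runs in one stage. As for the look of the transition state, the blind forecast that the transition state would be central does not hold: this is an early transition state.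

I am done with geometry, so I turn to energies. Here the level is ωB97M-V/def2-TZVP//B3LYP-D3(BJ)/def2-SVP in the gas phase, energies are told in electronic energy and a barrier is measured from the minimum at the reactant end of the path, save where something else is named. For the step as a whole, the calculation has a reaction energy of -45.5 kcal/mol at ωB97M-V/def2-TZVP//B3LYP-D3(BJ)/def2-SVP in the gas phase, in electronic energy, between the minima at the two ends of the path.

One question remains: how high is the climb? The step has to clear a barrier of 22.4 kcal/mol at ωB97M-V/def2-TZVP//B3LYP-D3(BJ)/def2-SVP in the gas phase, in electronic energy, above the minimum at the reactant end of the path. The blind forecast of 26.0 kcal/mol for the barrier in electronic energy above the minimum at the reactant end of the path at ωB97M-V/def2-TZVP//B3LYP-D3(BJ)/def2-SVP in the gas phase came out 3.6 kcal/mol too high.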